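`C[C:2](C)=[N:7][C:5](=O)[NH:8]C`

Let us start with what both reactions share. Each molecule has C2 carrying two methyl groups and doubly bonded to N7, N7 bonded to the carbonyl carbon C5, and C5 bonded to N8, with one methyl group on N8 in both. On the board the step reads `C[C:2](C)=[N:7][C:5](=O)[NH:8]C>>C[C:2](C)([N:7]=[C:5]=O)[NH:8]C`. N8 moves from C5 to C2. C2-N8 forms and N8-C5 breaks. C2-N7 drops to a single bond, and N7-C5 rises to a double bond. At the transition state the reacting atoms form a ring of four atoms.

Now the one change. In the hydrogen member, `C[NH:8][C:5](=O)[N:7]=[C:2](C)C`, the second substituent on N8 is a hydrogen; in the methyl member, `C[C:2](C)=[N:7][C:5](=O)[N:8](C)C`, a methyl group stands there. This change sits directly on N8, an atom that both gains a bond and loses one in this step. What does that do to the barrier? What charge does N8 carry at the saddle point in each member? How far have the two bonds at N8 come there, and where does each step end?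

For the energies, energies are given in electronic energy at ωB97M-V/def2-TZVP//B3LYP-D3(BJ)/def2-SVP in the gas phase, unless something else is named, and a barrier is counted from the minimum at the reactant end of the path. In the calculation, from the hydrogen member to the methyl member the barrier in electronic energy above the minimum at the reactant end of the path at ωB97M-V/def2-TZVP//B3LYP-D3(BJ)/def2-SVP in the gas phase goes down by 2.2 kcal/mol, from 44.8 kcal/mol to 42.6 kcal/mol.

For the two transition states, the charges are IAO charges and the bond orders are of Wiberg's kind, in the IAO basis, at B3LYP-D3(BJ)/def2-SVP. Where on the path do they lie? The transition state is early in both members.

We take the bond that N8 is gaining, C2-N8, and then the one it is giving up, N8-C5. How far has each come, and how evenly do they change? And what about the carbons at either end of the move, C2 and C5? The two members are about the same in the mean share of their change in bond order that the two forming and breaking bonds have made, the charge on C2, the charge on C5 and the synchronicity, all at the transition state.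

Now the atom that carries the change. What charge does N8 hold as it passes from C5 to C2? The charge on N8 at the transition state of the methyl member, -0.20 e, is more positive than that at the transition state of the hydrogen member, -0.33 e.

What about the far end of the path, with N8 settled on C2? The reaction energy in electronic energy between the minima at the two ends of the path at ωB97M-V/def2-TZVP//B3LYP-D3(BJ)/def2-SVP in the gas phase for the hydrogen member, 5.8 kcal/mol, and that for the methyl member, 6.7 kcal/mol, are about the same.

What do the two barriers look like with the method of the geometry optimisations? There the hydrogen member has a barrier for the hydrogen member of 45.0 kcal/mol in electronic energy above the minimum at the reactant end of the path at B3LYP-D3(BJ)/def2-SVP in the gas phase. The methyl member has a barrier for the methyl member of 43.3 kcal/mol in electronic energy above the minimum at the reactant end of the path at B3LYP-D3(BJ)/def2-SVP in the gas phase.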